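Start with the reaction as drawn, and look at which groups sit on or next to the reacting atoms: `O=C([C+]([CH:1]=[CH2:6])[CH:9]=[CH2:5])C(F)(F)F>>O=C(C1=[CH:9][CH2:5][CH2:6][CH+:1]1)C(F)(F)F`. The step drawn here, read from left to right, is a 4 pi electrocyclic ring closure of a pentadienyl cation.

What do you see on the left? You see `[CH2:6]=[CH:1][C+]([CH:9]=[CH2:5])C(=O)C(F)(F)F`, a cation with three groups on one central, unlabelled carbon, and that carbon bears the formal positive charge. Two of the three groups are vinyl arms. In one arm, C1 is joined to the central carbon and carries one hydrogen, and C6 is its methylene end, with a double bond between the two. In the other arm, C9 is joined to the central carbon and carries one hydrogen, and C5 is its methylene end, again with a double bond between the two. The third group is a carbonyl, and its carbon carries a trifluoromethyl group. Where does that carbonyl stand? It sits on the central carbon, the neighbour of both C1 and C9. Each methylene end bears two hydrogens and nothing else.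

Which bonds change? One new bond forms, C6-C5, between the two methylene ends. C6-C1 drops to a single bond, and C9-C5 drops to a single bond.

What is new on the right? The product, `O=C(C1=[CH:9][CH2:5][CH2:6][CH+:1]1)C(F)(F)F`, holds a five-membered ring of carbon atoms, with the carbonyl and its trifluoromethyl group as a substituent on that ring. C5 and C6 are now ring methylene carbons, linked to each other. C1 now bears the formal positive charge beside its one hydrogen, and C9 now has a double bond to the ring carbon that holds the carbonyl.

Electronic energies in the gas phase, barriers from the reactant at its lowest located minimum; both levels on geometries from B3LYP-D3(BJ)/def2-SVP. This step's barrier reads 5.3 kcal/mol at M06-2X/def2-TZVP and 4.3 kcal/mol at ωB97M-V/def2-TZVP, a move by -1.0 kcal/mol. Its class, 39 steps computed alike, has a median of -1.2 kcal/mol for that change, with eight of ten from -1.7 kcal/mol to -0.8 kcal/mol: this step lies inside that span. In eight of ten or more of these steps the class's median, added to the barrier at M06-2X/def2-TZVP, gave the barrier at ωB97M-V/def2-TZVP to within 0.5 kcal/mol: on a next step of the class computed alike allow for that much. This step's own sum, 4.1 kcal/mol, misses its barrier at ωB97M-V/def2-TZVP by 0.2 kcal/mol: within the allowance.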